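`Clc1ccc([C:6]#[N+:9][S-:7])cc1.C[C:4]#[CH:8]>>C[c:4]1[s:7][n:9][c:6](-c2ccc(Cl)cc2)[cH:8]1`

`Clc1ccc([C:6]#[N+:9][S-:7])cc1.c1coc([C:4]#[CH:8])n1>>Clc1ccc(-[c:6]2[n:9][s:7][c:4](-c3ncco3)[cH:8]2)cc1`

Taken from left to right as drawn, each of the two reactions is a 1,3-dipolar cycloaddition of a nitrile sulfide to an alkyne.

Same in both reactions: the left-hand side holds the nitrile sulfide `[S-:7][N+:9]#[C:6]c1ccc(Cl)cc1`, with a para-chlorophenyl ring on C6, C6 triple-bonded to N9, and N9 bonded to S7. The formal plus charge is on N9 and the formal minus charge on S7. The partner on that side is a terminal alkyne, C4 triple-bonded to C8, with the hydrogen on C8. In the methyl member that alkyne is `C#CC`; in the oxazol-2-yl member it is `C#Cc1ncco1`.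

The right-hand side is one molecule each time: `C[c:4]1[cH:8][c:6](-c2ccc(Cl)cc2)[n:9][s:7]1` for the methyl member, `Clc1ccc(-[c:6]2[cH:8][c:4](-c3ncco3)[s:7][n:9]2)cc1` for the oxazol-2-yl member. Each has a five-membered ring running C4, S7, N9, C6, C8 and back to C4, and carries no formal charges.

Two bonds form, the same two in both reactions: C6-C8 and S7-C4. No atom pair ends up unbonded. What is gone is the two triple bonds: C6-N9 and C8-C4 are drawn triple on the left-hand side and are ring bonds on the right-hand side.

The one group that changes is the substituent on C4: a methyl group in the methyl member, and in the oxazol-2-yl member an oxazole ring attached through its carbon between oxygen and nitrogen. On each side the group stands directly on C4, an atom whose bonds change: on the left-hand side C4 is the alkyne carbon, on the right-hand side the ring carbon bonded to S7 and C8.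

Neither kind of energy has structures of its own: structures and harmonic frequencies are those of B3LYP-D3(BJ)/def2-SVP; right-hand side less left-hand side, taken between the separate, relaxed molecules of the two sides: that is either member's reaction energy; lower means more negative or less positive, and a lower member is named only where the two differ by more than 1.0 kcal/mol; only the kind of energy changes; level and medium stay B3LYP-D3(BJ)/def2-SVP and the gas phase; in the free energies the temperature is 298.15 K and each molecule is an ideal gas at 1 atm; a product that is one molecule has less free motion than the two reactants had, and only the free energy counts that loss of entropy.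

In electronic energy the methyl member shows a reaction energy of -79.8 kcal/mol, the oxazol-2-yl member one of -85.0 kcal/mol, so that the oxazol-2-yl member lies 5.2 kcal/mol lower.

The methyl member has a reaction energy of -63.7 kcal/mol in free energy, the oxazol-2-yl member one of -67.7 kcal/mol; the oxazol-2-yl member's reaction energy is the lower of the two, by 4.0 kcal/mol.

Subtracting the methyl member's reaction energy from the oxazol-2-yl member's gives the energy of a formal exchange: the oxazol-2-yl member's reaction forwards, the methyl member's backwards.

From electronic energy to free energy, +16.1 kcal/mol is the shift of the methyl member's reaction energy and +17.3 kcal/mol that of the oxazol-2-yl member's; the difference was -5.2 kcal/mol and becomes -4.0 kcal/mol: a change of 1.2 kcal/mol.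

The count for this class covers 434 pairs built from 325 reactions: one reaction energy shifts by 17.2 kcal/mol and a pair's difference by 0.4 kcal/mol (median sizes); in eight pairs out of ten the difference changes by 0.9 kcal/mol at most; of 229 pairs with a lower member in electronic energy, that member is still the lower in free energy in 205, the other one in none, and the call is too close in 24; the pairs counted for the class include this pair.

On a further pair from this class, the difference in electronic energy serves as the estimate in free energy, to within 0.9 kcal/mol eight times out of ten; in 205 of the 229 ranked pairs the lower member stays the same; one reaction energy alone shifts by 17.2 kcal/mol in the median, at least double the 0.4 kcal/mol of a difference; agreement between the two settings is counted; the accuracy of the harmonic treatment is a separate matter.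

This pair: a change of 1.2 kcal/mol in the difference, outside the 0.9 kcal/mol that covers eight pairs in ten; the oxazol-2-yl member stays the lower member, in electronic energy and in free energy.

How often such an estimate holds was counted on some computed cases of the class; for further cases it may hold less often.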